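Notes to self on the shift step `[H]/[O+:9]=[C-:4]/[CH:2](C)/[C:7](N)=C\N>>C/[CH:2]=[C:4]([OH:9])\[C:7](N)=C/N`. What the forecaster could see: the two drawn structures, the list of bonds that change, the method and the medium, and the question. What it could not see: any energy, any length, any bond order from the calculation.

The structures first. In `[H]/[O+:9]=[C-:4]/[CH:2](C)/[C:7](N)=C\N` the carbon C4 carries a formal negative charge and is double-bonded to O9, which carries a formal positive charge and a hydrogen. The only carbon neighbour of C4 is C2. C2 bears a hydrogen, a methyl group and C7. C7 bears an amino group and is double-bonded to a carbon that bears a second amino group. In `C/[CH:2]=[C:4]([OH:9])\[C:7](N)=C/N` C7 sits on C4. So C4-C7 forms and C7-C2 breaks. As drawn, C4-C2 rises to a double bond and C4-O9 drops to a single bond, with O9 now a plain hydroxyl group. C2, C4 and C7 are the three reacting carbons, and at the transition state they make a ring of three atoms.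

Now the forecast. The forecaster pictured the step as the migration of C7 onto a carbene carbon, with C7 bridging C2 and C4 on the way. It reasoned that donation from the oxygen lone pair into C4 should push the barrier up. It also reasoned that the amino groups should make C7 a willing migrating group, so that the barrier would stay moderate on balance. The forecaster judged the product to be much more stable than the starting carbene, so it expected an early transition state. In the forecaster's view that would mean a bond from C7 to C2 that is only slightly stretched and a contact between C4 and C7 that is still long.

Then the calculation, geometry before energy. The saddle point has C4-C7 at 1.61 Å and C7-C2 at 1.89 Å at the transition state. For reference, the path starts with C7-C2 measuring 1.54 Å at the reactant end of the path and finishes with C4-C7 measuring 1.48 Å at the product end of the path. The saddle point has a single imaginary frequency of 546i cm-1. On the motion in that mode: of the stretching of the two forming and breaking bonds in the imaginary mode, C7-C2 makes up 95%.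

A convention before the bond orders: charges are IAO charges and bond orders are Wiberg bond orders in the IAO basis, at B3LYP-D3(BJ)/def2-SVP. The bridge shows a bond order of 0.76 for C4-C7 at the transition state and a bond order of 0.46 for C7-C2. The other two bonds of the list show a bond order of 1.32 for C4-C2 and a bond order of 1.01 for C4-O9. Expressed as progress, C4-C7 stands at 70% of its change in bond order, and C7-C2 stands at 50% of its change in bond order. Averaged, the two forming and breaking bonds have made 60% of their change in bond order on average. As for the sequence, along the path C4-C7 changes before C7-C2, and along the path the bonds change in one stage. The calculation also gives a synchronicity of 0.83 at the transition state.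

A quick look at the charges on the migrating carbon, which the forecaster's argument leaned on. The calculation gives C7 with a charge of 0.03 e at the reactant end of the path and then C7 with a charge of 0.04 e at the transition state.

Now the energies, and the convention for them: what follows is electronic energy at M06-2X/def2-TZVP on geometries from B3LYP-D3(BJ)/def2-SVP in the gas phase wherever nothing else is named, with each barrier counted from the minimum at the reactant end of the path. The calculation gives a barrier of 16.8 kcal/mol in electronic energy above the minimum at the reactant end of the path at M06-2X/def2-TZVP//B3LYP-D3(BJ)/def2-SVP in the gas phase. For the whole step it gives a reaction energy of -46.5 kcal/mol in electronic energy between the minima at the two ends of the path at M06-2X/def2-TZVP//B3LYP-D3(BJ)/def2-SVP in the gas phase.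

Verdicts, item by item. On the height of the climb: the blind forecast of 14.0 kcal/mol for the barrier in electronic energy above the minimum at the reactant end of the path at M06-2X/def2-TZVP//B3LYP-D3(BJ)/def2-SVP in the gas phase came out 2.8 kcal/mol too low. On where the saddle point sits along the path: the blind forecast that the transition state would be early does not hold: this is a central transition state. On the new bond: the blind forecast of 2.00 Å for C4-C7 at the transition state came out 0.39 Å too long. On the old bond: the forecast of 1.72 Å for C7-C2 came out 0.17 Å too short.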